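For the oxazol-2-yl member the reaction is `O=[C:7]1[CH2:9]/[C:4](=C\c2ncco2)[O:1]1>>O=[C:7]=[O:1].C(c1ncco1)=[C:4]=[CH2:9]`, and for the 4-pyridyl member it is `O=[C:7]1[CH2:9]/[C:4](=C\c2ccncc2)[O:1]1>>O=[C:7]=[O:1].C(c1ccncc1)=[C:4]=[CH2:9]`.

One class holds both reactions shown: taken from left to right as drawn, either one is a loss of carbon dioxide from a 4-alkylidene beta-lactone to an allene.

Common to both reactions is the four-membered lactone ring on the left-hand side, a single molecule with a carbon-carbon double bond leading out of the ring. Round that ring, O1 is bonded to C7, which carries the carbonyl oxygen; C7 is bonded to the methylene carbon C9, C9 to C4, and C4 back to O1. C4 also carries the double bond to a methine carbon outside the ring. Each right-hand side holds two molecules: carbon dioxide, which contains C7 and O1, and an allene, whose central carbon is C4 and whose methylene end is C9. In both members C9-C7 breaks and O1-C4 breaks. C9-C4 rises to a double bond, and C7-O1 rises to a double bond. The one group changed is the ring on the methine carbon. The oxazol-2-yl member has an oxazole ring, bonded through its carbon between oxygen and nitrogen; the 4-pyridyl member has a pyridine ring, bonded through the carbon opposite its nitrogen. On each side the group stands on the methine carbon bonded to C4, and so one atom removed from C4.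

One definition serves both members: right-hand side less left-hand side, taken between the separate, relaxed molecules of the two sides; what is compared throughout is the reaction energy at B3LYP-D3(BJ)/def2-SVP in the gas phase; the structures of reactants and products were optimised once, at B3LYP-D3(BJ)/def2-SVP, and their harmonic frequencies come from that level too; reaction energies are ranked with their signs, the more negative being the lower, and not ranked at 1.0 kcal/mol or less apart; the conditions behind a free energy are an ideal gas at 1 atm for each molecule, and 298.15 K; two product molecules have more free motion than the one reactant had, and only the free energy counts that gain of entropy.

The oxazol-2-yl member has a reaction energy of 3.4 kcal/mol in electronic energy, the 4-pyridyl member one of 0.2 kcal/mol: the 4-pyridyl member is lower in reaction energy by 3.2 kcal/mol.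

In free energy the oxazol-2-yl member shows a reaction energy of -10.6 kcal/mol, the 4-pyridyl member one of -13.8 kcal/mol; the 4-pyridyl member's reaction energy is the lower of the two, by 3.2 kcal/mol.

Run the 4-pyridyl member's reaction forwards and the oxazol-2-yl member's backwards, on paper: the energy of that exchange is the 4-pyridyl member's reaction energy less the oxazol-2-yl member's.

From electronic energy to free energy, -14.0 kcal/mol is the shift of the oxazol-2-yl member's reaction energy and -14.0 kcal/mol that of the 4-pyridyl member's: the difference stays at -3.2 kcal/mol, the same to the tenth.

The count for this class covers 40 pairs built from 42 reactions: a pair's difference changes by a median of 0.3 kcal/mol, against 14.2 kcal/mol for a reaction energy alone, both as sizes; in eight pairs out of ten the change is 0.6 kcal/mol or less; of 20 pairs with a lower member in electronic energy, that member is still the lower in free energy in 20, the other one in none, and the call is too close in none; this pair is part of that count.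

Looking ahead to the next pair of this class, no correction is applied: the difference in electronic energy is taken over in free energy, and eight times out of ten that misses by 0.6 kcal/mol or less; in 20 of the 20 ranked pairs the lower member stays the same; one reaction energy alone shifts by 14.2 kcal/mol in the median, at least double the 0.3 kcal/mol of a difference; what is measured is the change of the kind of energy, not the error of the harmonic treatment.

The rule holds exactly here: the difference is the same to the tenth at both settings; the 4-pyridyl member stays the lower member, in electronic energy and in free energy.

How often such an estimate holds was counted on some computed cases of the class; for further cases it may hold less often.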